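`[H]/N=[CH:6]/[C@@H:3](C)[O:9][C:4](=O)O`

Note to self on this one: C3 carries a methyl group and a hydrogen, the imine carbon C6 sits right next to it, and O9 links it to C4, the central carbon of a carbonic acid half-ester: `[H]/N=[CH:6]/[C@@H:3](C)[O:9][C:4](=O)O>>C[CH:3]=[O:9].[H]/N=[CH:6]/[C:4](=O)O`. A carbon-carbon bond forms, a carbon-carbon bond breaks, a carbon-oxygen bond breaks and a carbon-oxygen single bond becomes a double bond: this pattern the step shares with the other members of its class, steps that start from one molecule, all from two public data sets, all recomputed alike. Membership goes by the changing bonds and by which of them share an atom, not by what else the molecule bears; the largest member has 10 non-hydrogen atoms.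

The reactant is one open-chain molecule. C6 bears a hydrogen and a double bond to a nitrogen that carries its own hydrogen. C3 is the one stereocentre in the drawing. O9 has two single bonds, to C3 and to C4. C4 bears three oxygens: O9, the carbonyl oxygen and the hydroxyl oxygen. C4 and C6 have no bond between them in the reactant; the chain runs C6, C3, O9, C4. At the saddle point these reacting atoms form a ring of four atoms. C4-C6 forms, C3-C6 breaks and C4-O9 breaks, while C3-O9 rises to a double bond. The one molecule comes apart into two. C3 now bears a double bond to O9, which makes acetaldehyde, `CC=O`. The new carbon-carbon bond puts the carboxylic acid carbon C4 directly on the imine carbon C6, giving `[H]/N=C/C(=O)O`.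

On geometries from B3LYP-D3(BJ)/def2-SVP throughout: electronic energies in the gas phase, with barriers from the minimum at the reactant end of the path. -1.3 kcal/mol: by so much this step's barrier moves from B3LYP/def2-SVP, 96.8 kcal/mol, to B3LYP-D3(BJ)/def2-SVP, 95.5 kcal/mol. Of its class 107 steps are computed alike: for them that move has a median of -1.2 kcal/mol, and eight of ten lie between -2.2 kcal/mol and -0.3 kcal/mol: this step lies inside that span. The barrier at B3LYP-D3(BJ)/def2-SVP of a next step computed alike is estimated by its barrier at B3LYP/def2-SVP with the class's median added, give or take 1.0 kcal/mol: the sum lay that near in eight of ten or more of the steps counted. If nothing is added, this step's barrier at B3LYP/def2-SVP is 1.3 kcal/mol off the one at B3LYP-D3(BJ)/def2-SVP; once the median is added the distance is 0.1 kcal/mol (the sum: 95.6 kcal/mol): within the allowance. This step belongs to the 107 steps counted.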